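How far along its path does the saddle point of this step lie, and does the step go with the others of its class?

Begin with what is drawn, and with the groups that sit on or next to the reacting atoms: `C[C@@H:8]1[N:1]=[N:5][CH2:4][CH:7]=[C:6]1C1CC1>>C/[CH:8]=[C:6](/C1CC1)[CH:7]=[CH2:4].[N:1]#[N:5]`. As drawn, from left to right, this step is a retro-Diels-Alder loss of dinitrogen from a 3,6-dihydropyridazine to a diene.

The reactant is a ring of six atoms, and reading round it gives C8, N1, N5, C4, C7 and C6. C8 carries a methyl group and one hydrogen, and it is the stereocentre of the drawing. C4 carries two hydrogens and no other group, which makes it a plain methylene. These two carbons are the ones bound to nitrogen, and as drawn they differ: one is substituted and the other is not. Next to C8 stands C6, which carries a cyclopropyl group and no hydrogen. Next to C4 stands C7, which carries one hydrogen. N1 and N5 bear no group at all. The methyl and cyclopropyl groups therefore sit on neighbouring atoms, C8 and C6, while C4 and C7 on the other side of the ring have hydrogens alone.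

Now the bonds. C8-N1 breaks and C4-N5 breaks: these are the two bonds that tie the nitrogen pair to the carbons, and with them gone the ring is open. N5-N1, a double bond in the reactant, rises to a triple bond, and this pair of atoms leaves as dinitrogen. The four carbons stay joined as a chain, in the order C8, C6, C7, C4. C8-C6 rises to a double bond. C7-C4 rises to a double bond. C6-C7 drops to a single bond.

Read the diene from the drawing and the groups are all still in place. The methyl group stands on C8, which now has three neighbours and is no longer a stereocentre. The cyclopropyl group stands on C6, an inner carbon of the diene, and C4 is the methylene end of the chain. The three-membered ring of the cyclopropyl group takes no part in the bond changes. One molecule has become two in this single step, and the two bonds to watch along its path are C8-N1 and C4-N5.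

Counted from the minimum at the reactant end of the path, the energies are electronic, at B3LYP-D3(BJ)/def2-SVP in the gas phase; how far a bond has come is measured by the share made of its change in Wiberg bond order from end to end of the path. This step's barrier is 13.6 kcal/mol and its reaction energy -29.0 kcal/mol. The saddle point in numbers: C8-N1 1.85 Å (bond order 0.56) and C4-N5 1.88 Å (bond order 0.55). The 274 steps of its class, computed alike, have a median of 38% for how far the two breaking bonds have come at the saddle point, and eight of ten lie between 35% and 41%; here it is 42% on the mean: this step lies at the upper edge of that span, within a point of its end. These steps split at their median reaction energy, -31.5 kcal/mol: the more downhill half has its saddle points at a median of 38%, the other half at 39%: within a point of each other: in this class the two halves do not part; this step is of the less downhill half. Three classes, computed alike and ordered by their median reaction energies, each with that median and, behind it, the median of how far the bonds have come at its saddle points: this step's own class, 274 steps: -31.5 kcal/mol, 38%; 43 steps of the kind a 4 pi electrocyclic ring closure of a pentadienyl cation: -19.5 kcal/mol, 29%; 34 steps of the kind a Nazarov cyclisation: -2.8 kcal/mol, 45%. Within 3 points of the median of this step's class: there lie eight of ten or more of its steps, and so much a next step of the class has to allow for.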